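Notes to self on one alkyne and four dienes, starting with what sits where. The alkyne is `C[C:1]#[C:5]C#N`: C1 carries a methyl group and C5 carries a cyano group, so the two alkyne carbons are dressed differently. The chloro diene is `Cl/[CH:4]=[CH:8]\[CH:3]=[CH2:2]`. Its C2 is a bare methylene end, C3 and C8 in the middle carry only hydrogen, and C4, the other terminus, carries the chlorine. So the group that varies sits directly on a reacting atom, and the methyl-bearing C1 is the alkyne carbon that C4 will meet.

The whole change for this member, as drawn, is `Cl/[CH:4]=[CH:8]\[CH:3]=[CH2:2].C[C:1]#[C:5]C#N>>C[C:1]1=[C:5](C#N)[CH2:2][CH:3]=[CH:8][C@@H:4]1Cl`. Two bonds form, C2-C5 and C4-C1, and the reacting atoms make a ring of six atoms at the transition state. Reading the drawing around that ring, C3-C8 rises to a double bond, while C2-C3 and C8-C4 each drop to a single bond. The triple bond C5-C1 ends up as the ring double bond. In the drawn product, the varied group stands on a ring carbon right beside the methyl-bearing C1, and the cyano group on C5 stands beside the new methylene at C2.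

The other three dienes have the same skeleton and the same labels, and only the group on C4 is swapped: the methoxy member `[CH2:2]=[CH:3]/[CH:8]=[CH:4]\OC`, the cyano member `[CH2:2]=[CH:3]/[CH:8]=[CH:4]\C#N` and the acetoxy member `[CH2:2]=[CH:3]/[CH:8]=[CH:4]\OC(C)=O`. Grouping them by the atom attached to C4 gives three sets. The methoxy and acetoxy members both attach through oxygen, and that oxygen carries a methyl group in one and a carbonyl carbon in the other. The chloro member attaches through chlorine. The cyano member attaches through carbon, and it is the one member with a cyano group on each partner.

From the structures alone, here is how the forecaster ranked them. The forecaster reasoned that the cyano group on the alkyne would make it electron poor and that the diene would supply the electrons. A group on C4 that pushes electron density into the diene should bring the barrier down, and one that pulls density out should push it up. The forecaster judged that the methoxy group would be the strongest donor through its lone pair, so its member should have the lowest barrier. The forecaster expected the acetoxy group to donate through the same kind of lone pair, but the neighbouring carbonyl should drain part of it, so that member should come second. The forecaster reasoned that the chlorine lone pair would overlap poorly with the carbon framework and that its inductive pull would largely cancel the donation. The chloro member should then sit third. The forecaster thought that the cyano group would act as an acceptor and pit an electron-poor diene against an electron-poor alkyne, and that this mismatch would give the highest barrier.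

Time for energies. The setting, unless another is named: electronic energy, ωB97M-V/def2-TZVP//B3LYP-D3(BJ)/def2-SVP, the gas phase, with a barrier measured from the separated molecules. On the four barriers, the blind forecast that the barriers would rise in the order the methoxy member, the acetoxy member, the chloro member and the cyano member does not hold: in rising order of the barrier in electronic energy above the separated molecules at ωB97M-V/def2-TZVP//B3LYP-D3(BJ)/def2-SVP in the gas phase: the acetoxy member, 25.2 kcal/mol, and the methoxy member, 25.3 kcal/mol, about the same; the cyano member, 26.5 kcal/mol; the chloro member, 28.9 kcal/mol. Across the series, the calculation gives a range of 3.7 kcal/mol between the lowest and the highest value of the barrier in electronic energy above the separated molecules at ωB97M-V/def2-TZVP//B3LYP-D3(BJ)/def2-SVP in the gas phase in the series.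

Next quantity, the overall energy change. In rising order of the reaction energy in electronic energy between the separate, relaxed molecules of the two sides at ωB97M-V/def2-TZVP//B3LYP-D3(BJ)/def2-SVP in the gas phase: the chloro member, -63.3 kcal/mol, and the acetoxy member, -63.1 kcal/mol, about the same; the methoxy member, -59.6 kcal/mol; the cyano member, -58.5 kcal/mol. Does the reaction energy go along with the barrier here?

Among the four members, in two of the four pairs that differ in both, the lower barrier in electronic energy above the separated molecules at ωB97M-V/def2-TZVP//B3LYP-D3(BJ)/def2-SVP in the gas phase goes with the lower reaction energy between the separate, relaxed molecules of the two sides, in the other two with the higher: the two do not go one way together; in one further pair the barrier differs though the reaction energy does not.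

Now the distances at the transition state. With chlorine on C4, C4-C1 at the transition state of the chloro member, 2.22 Å, is shorter than C2-C5, 2.39 Å. For the two groups attached through oxygen, C4-C1 at the transition state of the methoxy member, 2.22 Å, is shorter than C2-C5, 2.35 Å, and C4-C1 at the transition state of the acetoxy member, 2.19 Å, is shorter than C2-C5, 2.37 Å. With the cyano group on C4, C4-C1 at the transition state of the cyano member, 2.32 Å, is longer than C2-C5, 2.27 Å. Sorting on the bond to C1 alone, in rising order of the length of C4-C1 at the transition state: the acetoxy member, 2.19 Å, and the chloro member, 2.22 Å, and the methoxy member, 2.22 Å, about the same; the cyano member, 2.32 Å. Does the C2-C5 distance at the transition state go along with the barrier?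

Among the four members, in two of the four pairs that differ in both, the lower barrier in electronic energy above the separated molecules at ωB97M-V/def2-TZVP//B3LYP-D3(BJ)/def2-SVP in the gas phase goes with the shorter C2-C5 distance at the transition state, in the other two with the longer: the two do not go one way together; in one further pair the barrier differs though that distance does not.

A note for what comes next: the bond orders are of Wiberg's kind, in the IAO basis, at B3LYP-D3(BJ)/def2-SVP. The transition state is early in all four members. The two forming bonds have made 30% of their change in bond order on average at the transition state of the methoxy member, and the two forming bonds have made 30% of their change in bond order on average at the transition state of the acetoxy member. For the remaining pair, the two forming bonds have made 29% of their change in bond order on average at the transition state of the chloro member, and the two forming bonds have made 29% of their change in bond order on average at the transition state of the cyano member.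

How evenly do the two forming bonds change? In rising order of the synchronicity at the transition state: the chloro member, 0.87, and the acetoxy member, 0.88, and the methoxy member, 0.91, about the same; the cyano member, 0.98. Back to the cyano member on its own: C2-C5 stands at 30% of its change in bond order at the transition state of the cyano member, and C4-C1 stands at 28% of its change in bond order. C2-C5 and C4-C1 are about equally far along at the transition state of the cyano member.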